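Take this reaction with me and read it from left to right: `COC(=O)[c:7]1c(=O)o[cH:1][cH:2][cH:4]1.CC(=O)N[CH:8]=[CH2:5]>>COC(=O)[C@@:7]12C(=O)O[C@@H:1]([CH:2]=[CH:4]1)[CH2:5][C@H:8]2NC(C)=O`. As drawn, from left to right, this step is a Diels-Alder reaction of a 2-pyrone with an alkene.

Which bonds have to be made? Two: C7-C8 and C1-C5, both new on the product side, and each joins a carbon of one molecule to a carbon of the other. Which bonds have to go? You will find no bond breaking outright, so look at the double bonds. The left-hand molecule is a six-membered lactone ring, and its four-carbon run is C7, C4, C2 and C1, with the ring oxygen on C1. In that ring, C7-C4 drops to a single bond, C2-C1 drops to a single bond, and C4-C2 rises to a double bond. In the second molecule, C8-C5 drops to a single bond.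

What sits at the reacting atoms? On C7 you find the methyl ester group, and the lactone carbonyl carbon is its ring neighbour. C1 carries the ring oxygen and one hydrogen. C8 carries the acetamide nitrogen, and C5 is a methylene end.

And the right-hand side? It is one bicyclic molecule with C1 and C7 as bridgeheads. Three bridges of two atoms each join them: the lactone's carbonyl carbon and oxygen, then C2 and C4, then C5 and C8. C7, C1 and C8 are stereocentres as drawn.

The level is B3LYP-D3(BJ)/def2-SVP in the gas phase, for geometries and harmonic frequencies too; the two reaction energies told here are taken between the separate, relaxed molecules of the two sides, as the product side's energy less the reactant side's; throughout this class two molecules become one; free energies are for ideal gases at 298.15 K, each species at 1 atm. The electronic reaction energy of this step, -24.0 kcal/mol, becomes -3.8 kcal/mol in free energy: the correction amounts to +20.2 kcal/mol. By itself the entropy term is +17.0 kcal/mol: of two molecules' translation and rotation only one molecule's is left in the product; the rest of the correction, +3.2 kcal/mol, is zero-point energy and thermal enthalpy. Whatever the class, over 22,021 computed steps in which two molecules become one, the largest with 28 non-hydrogen atoms, the correction has a median of +18.1 kcal/mol, and four in five lie between +16.1 kcal/mol and +19.7 kcal/mol; a step of an unknown class can go by this: add 18.1 kcal/mol to its electronic reaction energy, give or take 2.0 kcal/mol. The margin is too narrow for some kinds of joining, though, whose correction is only about 15 kcal/mol. Narrowed to this class (317 counted steps) the median correction is +18.8 kcal/mol and four in five fall between +18.1 kcal/mol and +19.5 kcal/mol; this step's own correction lies over that range. The reaction energy in free energy of a further step of this class is estimated by its electronic reaction energy plus 18.8 kcal/mol, the margin being 0.7 kcal/mol, as far as that range reaches from the median; such a margin covers the correction alone and says nothing of how accurate either reaction energy is. For this step the count of molecules alone leads to -5.9 kcal/mol, the calculation to -3.8 kcal/mol: a gap of 2.1 kcal/mol, outside the count's margin of 2.0 kcal/mol. The class's rule on this step: -24.0 kcal/mol plus 18.8 kcal/mol gives -5.2 kcal/mol, 1.4 kcal/mol from the computed -3.8 kcal/mol, outside the class's margin of 0.7 kcal/mol; here the class's rule comes nearer.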